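Start with the two structures as drawn. The heterodiene of the fluoro member is `F[C:7](=[CH2:6])[CH:3]=[O:9]`, that of the chloro member `Cl[C:7](=[CH2:6])[CH:3]=[O:9]`, and both meet the same cyclic enol ether, `C1CO[CH:5]=[CH:1]C1`. The whole reaction of the fluoro member is `F[C:7](=[CH2:6])[CH:3]=[O:9].C1CO[CH:5]=[CH:1]C1>>F[C:7]1=[CH:3][O:9][C@H:1]2CCCO[C@H:5]2[CH2:6]1`. Two bonds form, C6-C5 and O9-C1, and the reacting atoms make a ring of six atoms at an exo transition state. The halogen stands on C7. C7 takes part in neither new bond; it is joined to C6, the methylene end, and to C3, the carbon that bears O9. The one change therefore sits next to one bond-forming atom and two atoms away from the other.

What would that do to the barrier? The forecaster reasoned that the barrier should depend on how well the heterodiene takes up electrons from the enol ether. Both halogens were expected to pull electrons through the single bond to C7. The forecaster argued that fluorine would hand electron density back into the conjugated system through its lone pairs, and that this would undo part of its pull. Chlorine was expected to give back less, so the forecaster expected the chloro member to have the lower barrier. It reasoned that the gap should stay small, since the halogen would act only through the conjugated system.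

For the energies, energies are given in electronic energy at ωB97M-V/def2-TZVP//B3LYP-D3(BJ)/def2-SVP in the gas phase, unless something else is named, and a barrier is counted from the separated molecules. On which member comes out below, the blind forecast that the chloro member would have the lower barrier holds: the barrier in electronic energy above the separated molecules at ωB97M-V/def2-TZVP//B3LYP-D3(BJ)/def2-SVP in the gas phase for the chloro member, 27.5 kcal/mol, is lower than that for the fluoro member, 30.5 kcal/mol. The blind forecast of 2.0 kcal/mol for the gap by which the chloro member would lie below the other, both barriers taken in electronic energy above the separated molecules at ωB97M-V/def2-TZVP//B3LYP-D3(BJ)/def2-SVP in the gas phase, came out 1.0 kcal/mol too small, which counts as a hit. Put as one difference, the barrier in electronic energy above the separated molecules at ωB97M-V/def2-TZVP//B3LYP-D3(BJ)/def2-SVP in the gas phase of the fluoro member lies 3.0 kcal/mol above that of the chloro member.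

Now the transition states, member by member; charges are IAO charges and bond orders are Wiberg bond orders in the IAO basis, at B3LYP-D3(BJ)/def2-SVP. The halogen's neighbour C6 belongs to C6-C5, and that is the bond to ask about at the start. In the calculation C6-C5 is further along than O9-C1 at the transition state of the fluoro member, and C6-C5 is further along than O9-C1 at the transition state of the chloro member. How evenly do the bonds change? Here the synchronicity at the transition state of the fluoro member, 0.78, is larger than that at the transition state of the chloro member, 0.71. On the methylene carbon beside the halogen, the charge on C6 at the transition state of the chloro member, -0.22 e, is more positive than that at the transition state of the fluoro member, -0.25 e. For the remaining reacting atoms, the two members are about the same in the mean share of their change in bond order that the two forming bonds have made, the charge on O9, the charge on C5 and the charge on C1, all at the transition state. Along the path, the transition state is central in both members. As to where the step ends, the reaction energy in electronic energy between the separate, relaxed molecules of the two sides at ωB97M-V/def2-TZVP//B3LYP-D3(BJ)/def2-SVP in the gas phase for the fluoro member, -26.5 kcal/mol, is higher than that for the chloro member, -31.9 kcal/mol. With the method of the geometries themselves, the barrier in electronic energy above the separated molecules at B3LYP-D3(BJ)/def2-SVP in the gas phase for the chloro member, 20.3 kcal/mol, is lower than that for the fluoro member, 22.9 kcal/mol.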